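A bond forms and a bond breaks at palladium in the step `[Pd:3]([Br:2])(<-[P:1](C(C)(C)C)(c1ccccc1-c1ccccc1)C(C)(C)C)[C@H:5]([CH2:4]c1ccc(o1)C(/C=C/c1ccc(N(C)C)cc1)=O)C(=O)OC>>[PdH:3]<-1(<-[CH:4](=[CH:5]1C(OC)=O)c1oc(C(=O)/C=C/c2ccc(cc2)N(C)C)cc1)([Br:2])<-[P:1](c1c(-c2ccccc2)cccc1)(C(C)(C)C)C(C)(C)C`. By the drawing, Pd3-H4 forms, and C4-H4 breaks; C4 joins Pd3 as part of the bound alkene. What happens here is the loss of a beta hydrogen from a palladium alkyl to the metal. The metal-bound carbon C5 carries a hydrogen and a methyl ester, and its neighbour C4 carries H4, a further hydrogen and a furan ring. The neural network potential OrbMol v2 yielded energies and coordinates. The ligands of Pd3 at the start include a biphenylyl di-tert-butylphosphine and bromide. Phosphorus P1 bears both tert-butyl groups and the biphenylyl group, whose second phenyl ring sits ortho to P1. At its far position the furan ring bears a ketone, and the ketone leads through an alkene to a benzene ring with a dimethylamino group para to that chain. Among the heavy atoms, P1 and Br2 stay on Pd3 throughout, while C5 starts as a stereocentre and ends as an alkene carbon. At the end Pd3 carries P1, Br2, the former H4 and the side-on alkene, with the ester on C5 and the furan ring on C4.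

The drawing leaves some matters open. What occupies the remaining room at Pd3 at the start? The drawing leaves it out, but at the start H4 and C4 are already held by Pd3, an agostic contact. How do the ligands lie around Pd3 at each end? At the start C5 stands across Pd3 from P1, at the end the former H4 from Br2, and no rearranged form was examined. Which way do the groups on the new alkene point? The bound alkene ends with its two groups on opposite sides of the double bond.

The contacts of H4 carry the step. C4-H4 is 1.21 Å in the first minimum and 1.65 Å in the transition structure; Pd3-H4 goes from 1.56 Å at the saddle point to 1.53 Å in the second minimum. The angle C4-H4-Pd3 moves from 88° in the transition state to 69° in the second minimum. The alkene takes shape around the metal. In the first minimum Pd3-C4 is 2.31 Å, at the saddle point 2.24 Å; at the transition state Pd3-C5 is 2.14 Å; it is 2.04 Å in the first minimum and 2.29 Å in the second minimum. C5-C4 reads 1.41 Å in the transition state, against 1.49 Å in the first minimum and 1.36 Å in the second minimum. The ligands respond across Pd3. In the first minimum Pd3-Br2 is 2.45 Å, at the transition state 2.51 Å, in the second minimum 2.56 Å; Pd3-P1 comes to 2.34 Å at the saddle, against 2.39 Å in the first minimum and 2.30 Å in the second minimum.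

A correction enters the energies. OrbMol v2 aims to copy ωB97M-V/def2-TZVPD, and a small network trained at that level on similar steps corrected its electronic energies. Electronic energies include no zero-point energy, and a hydrogen moves in this step. Barriers start from the first minimum, in gas-phase electronic energy. This step has an activation barrier of 2.0 kcal/mol. A single starting conformer stands behind the barrier. The end lies 3.3 kcal/mol below the start. In one direction, forward or back, the barrier is near the error of the method.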